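Read the groups at the reacting atoms off the drawing: `C[Si](C)(C)C[C@H:9](C)[C:2](=O)[CH:4]=[N+:7]=[N-:8]>>C[Si](C)(C)C[C@H:9](C)[CH:4]=[C:2]=O.[N:7]#[N:8]`. The step drawn here, read from left to right, is a Wolff rearrangement. What sits on C2? A carbonyl oxygen, and C2 is also bonded to C9 and to C4. C4 carries one hydrogen and the diazo unit, with N7 bonded to C4 and N8 at the end of the chain; N7 bears the positive formal charge and N8 the negative one. And C9? You have a stereocentre there, bearing a hydrogen, a methyl group and a trimethylsilylmethyl group. Which bonds change? C4-N7 breaks, and N7 and N8 leave as dinitrogen, in which N7-N8 rises to a triple bond. C9 passes from C2 to C4: C9-C2 breaks and C9-C4 forms. C2-C4 rises to a double bond. The organic product `C[C@H:9]([CH:4]=[C:2]=O)C[Si](C)(C)C` is a ketene, in which C4 bears C9 and one hydrogen, and C2 bears the oxygen through a double bond. Each barrier stands above the reactant at its lowest located minimum; the structures are the gas-phase ones throughout, and a solvent model is laid on them in single-point calculations; one level serves throughout, B3LYP-D3(BJ)/def2-SVP, and the energies are electronic. For this step a barrier of 46.9 kcal/mol in a conductor-like polarizable continuum model of acetonitrile stands beside one of 47.3 kcal/mol in the SMD (solvation model based on density) continuum model of acetonitrile; the shift with the change of model is +0.4 kcal/mol. Across the 110 steps counted in this class, eight of ten shifts lie from +0.3 kcal/mol to +0.8 kcal/mol, around a median of +0.6 kcal/mol; this step belongs to those counted and lies within that span. If a further step of this class is in question, the estimate of the barrier in the SMD model of acetonitrile is the value in the conductor-like model of acetonitrile plus 0.6 kcal/mol, in most cases within 0.3 kcal/mol (so far does the span reach from its median); that margin is on the change of model alone. On the present step 46.9 kcal/mol plus 0.6 kcal/mol comes out at 47.5 kcal/mol, and the calculation in the SMD model of acetonitrile has 47.3 kcal/mol, and that leaves 0.2 kcal/mol, inside the margin; with nothing added the gap would be 0.4 kcal/mol.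

How often such an estimate holds was counted on some computed cases of the class; for further cases it may hold less often.

On the same geometries the more reliable ωB97M-V/def2-TZVP puts this step's gas-phase barrier 8.1 kcal/mol lower than B3LYP-D3(BJ)/def2-SVP does.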